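`CC[c:8]1o[cH:9][cH:4][cH:3]1.N#C/[CH:1]=[CH:5]/Cl`

Two bonds have to form, C8-C5 and C9-C1, and none is drawn as breaking. In the same step C5-C1 drops to a single bond, C8-C3 and C4-C9 drop to single bonds, and C3-C4 rises to a double bond. C8 and C9 are the two ring carbons joined to the oxygen of a five-membered ring. C1 and C5 are the alkene carbons of `N#C/[CH:1]=[CH:5]/Cl`, C1 bearing the cyano group and C5 the chlorine. This partner is the same in both reactions. The ring partner differs in one group, the one on C8: the ethyl member starts from `CC[c:8]1[cH:3][cH:4][cH:9]o1`, the chloro member from `Cl[c:8]1[cH:3][cH:4][cH:9]o1`. Ethyl or chlorine therefore sits directly on an atom that gains a bond, at one end of C8-C5, while C9, joined to C8 through the ring oxygen, carries a hydrogen in both.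

What does this exchange do to the barrier? Does it touch only C8-C5, the bond at the substituted carbon, or C9-C1 as well? And where does each step end?

For the energies, barriers are counted from the separated molecules; unless something else is named they are given in electronic energy, in the gas phase, at ωB97M-V/def2-TZVP//B3LYP-D3(BJ)/def2-SVP. Going from the ethyl member to the chloro member raises the barrier in electronic energy above the separated molecules at ωB97M-V/def2-TZVP//B3LYP-D3(BJ)/def2-SVP in the gas phase by 1.6 kcal/mol, from 18.5 kcal/mol to 20.1 kcal/mol.

By bond order is meant the Wiberg bond order in the IAO basis, at B3LYP-D3(BJ)/def2-SVP. In both members the reacting atoms C8, C3, C4, C9, C1 and C5 form a ring of six atoms at an exo transition state. The group stands on C8. The bond to ask about next is C8-C5, and beside it C9-C1. How long are these two at the saddle point? C8-C5 at the transition state of the ethyl member, 1.99 Å, is shorter than C9-C1, 2.27 Å, and C9-C1 at the transition state of the chloro member, 2.24 Å, is longer than C8-C5, 2.02 Å.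

How far have the two new bonds come in each member, and how long is the one that touches the substituted carbon? The two members are about the same in the C8-C5 distance, the share of its change in bond order that C8-C5 has made and the share of its change in bond order that C9-C1 has made, all at the transition state. As for where the saddle point stands on the path, the transition state is central in both members.

Each step ends in a bridged bicyclic product, `CC[C@@:8]12[CH:3]=[CH:4][C@@H:9](O1)[C@@H:1](C#N)[C@@H:5]2Cl` for ethyl and `N#C[C@H:1]1[C@@H:9]2[CH:4]=[CH:3][C@@:8](Cl)(O2)[C@@H:5]1Cl` for chloro. In each the oxygen bridges C8 and C9, the group stays on C8, and C3-C4 is the one carbon-carbon double bond left. How do the two ends compare in energy? The reaction energy in electronic energy between the separate, relaxed molecules of the two sides at ωB97M-V/def2-TZVP//B3LYP-D3(BJ)/def2-SVP in the gas phase for the ethyl member, -16.1 kcal/mol, and that for the chloro member, -16.1 kcal/mol, are about the same.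

Last comes the pair of barriers from the geometry calculations themselves, where the barrier in electronic energy above the separated molecules at B3LYP-D3(BJ)/def2-SVP in the gas phase for the chloro member, 17.0 kcal/mol, is higher than that for the ethyl member, 15.4 kcal/mol.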